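Question: how high is the barrier of the step below at each level of theory applied to one set of geometries, and how far does each value lie from the value at the level of those geometries?

In the reactant `C[c:4]1[n:9][n:7](-c2cccc(-c3ccoc3)c2)[c:1](=O)[o:2]1` the ring has five atoms: C1, O2, C4, N9 and N7. A methyl group sits on C4, which is bonded to O2 and N9. N7 is bonded to N9 and C1, and it bears a phenyl ring that carries a furan ring at its meta position. C1 carries an exocyclic carbonyl oxygen and is bonded to O2. The step as drawn is `C[c:4]1[n:9][n:7](-c2cccc(-c3ccoc3)c2)[c:1](=O)[o:2]1>>C[C:4]#[N+:9][N-:7]c1cccc(-c2ccoc2)c1.O=[C:1]=[O:2]`.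

Two ring bonds break, C4-O2 and N7-C1. C1-O2 rises to a double bond. C1 departs with both of its oxygen atoms in the small product, `O=C=O`. The other product, `C[C:4]#[N+:9][N-:7]c1cccc(-c2ccoc2)c1`, has C4-N9 drawn as a triple bond, with a positive formal charge on N9 and a negative formal charge on N7; the methyl group and the aryl ring stay on the atoms that held them. The step drawn here, read from left to right, is a loss of carbon dioxide from a 1,3,4-oxadiazol-2(3H)-one to a nitrile imine.

The saddle point and the minima on both sides were optimised at B3LYP-D3(BJ)/def2-SVP, and every other level is a single point on those geometries. How high is the barrier at each level? What reaction energy does each level give? How far does each barrier lie from the value at the level of the geometries?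

The level is B3LYP-D3(BJ)/def2-SVP in the gas phase and the energies are given in electronic energy, unless something else is named; a barrier is counted from the reactant at its lowest located minimum. The starting value is a barrier of 54.0 kcal/mol in electronic energy above the reactant at its lowest located minimum at B3LYP-D3(BJ)/def2-SVP in the gas phase. The first single point yields a barrier of 62.3 kcal/mol in electronic energy above the reactant at its lowest located minimum at M06-2X/6-31G(d)//B3LYP-D3(BJ)/def2-SVP in the gas phase. The second gives a barrier of 57.8 kcal/mol in electronic energy above the reactant at its lowest located minimum at M06-2X/6-311+G(d,p)//B3LYP-D3(BJ)/def2-SVP in the gas phase. The third stands at a barrier of 58.9 kcal/mol in electronic energy above the reactant at its lowest located minimum at PBE0-D3(BJ)/def2-TZVP//B3LYP-D3(BJ)/def2-SVP in the gas phase. The fourth comes out with a barrier of 60.8 kcal/mol in electronic energy above the reactant at its lowest located minimum at ωB97X-D/def2-SVP//B3LYP-D3(BJ)/def2-SVP in the gas phase. The fifth closes the series with a barrier of 59.0 kcal/mol in electronic energy above the reactant at its lowest located minimum at ωB97X-D/def2-TZVP//B3LYP-D3(BJ)/def2-SVP in the gas phase.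

Now the two sides of the equation, taken as separate molecules. For the level of the geometries the calculation has a reaction energy in electronic energy between the separate, relaxed molecules of the two sides at B3LYP-D3(BJ)/def2-SVP in the gas phase that comes to 45.1 kcal/mol. The first single point brings a reaction energy in electronic energy between the separate, relaxed molecules of the two sides at M06-2X/6-31G(d)//B3LYP-D3(BJ)/def2-SVP in the gas phase that comes to 53.4 kcal/mol, and the second a reaction energy in electronic energy between the separate, relaxed molecules of the two sides at M06-2X/6-311+G(d,p)//B3LYP-D3(BJ)/def2-SVP in the gas phase that comes to 47.0 kcal/mol. The third has a reaction energy in electronic energy between the separate, relaxed molecules of the two sides at PBE0-D3(BJ)/def2-TZVP//B3LYP-D3(BJ)/def2-SVP in the gas phase that comes to 47.6 kcal/mol. The last two give a reaction energy in electronic energy between the separate, relaxed molecules of the two sides at ωB97X-D/def2-SVP//B3LYP-D3(BJ)/def2-SVP in the gas phase that comes to 51.6 kcal/mol and a reaction energy in electronic energy between the separate, relaxed molecules of the two sides at ωB97X-D/def2-TZVP//B3LYP-D3(BJ)/def2-SVP in the gas phase that comes to 45.0 kcal/mol.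

What separates each barrier from the starting value? For the first single point, going from B3LYP-D3(BJ)/def2-SVP to M06-2X/6-31G(d)//B3LYP-D3(BJ)/def2-SVP, in electronic energy in the gas phase, raises the barrier, counted from the reactant at its lowest located minimum, by 8.2 kcal/mol. For the second, going from B3LYP-D3(BJ)/def2-SVP to M06-2X/6-311+G(d,p)//B3LYP-D3(BJ)/def2-SVP, in electronic energy in the gas phase, raises the barrier, counted from the reactant at its lowest located minimum, by 3.7 kcal/mol. For the third, going from B3LYP-D3(BJ)/def2-SVP to PBE0-D3(BJ)/def2-TZVP//B3LYP-D3(BJ)/def2-SVP, in electronic energy in the gas phase, raises the barrier, counted from the reactant at its lowest located minimum, by 4.8 kcal/mol. For the fourth, going from B3LYP-D3(BJ)/def2-SVP to ωB97X-D/def2-SVP//B3LYP-D3(BJ)/def2-SVP, in electronic energy in the gas phase, raises the barrier, counted from the reactant at its lowest located minimum, by 6.8 kcal/mol. And for the fifth, going from B3LYP-D3(BJ)/def2-SVP to ωB97X-D/def2-TZVP//B3LYP-D3(BJ)/def2-SVP, in electronic energy in the gas phase, raises the barrier, counted from the reactant at its lowest located minimum, by 5.0 kcal/mol.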